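Which bonds have to be made and which broken, between which atoms, in `COC(=O)[c:4]1c(=O)o[cH:5][cH:8][cH:7]1.CO/[CH:6]=[CH:2]/C>>COC(=O)[C@@:4]12C(=O)O[C@@H:5]([CH:8]=[CH:7]1)[C@H:2](C)[C@H:6]2OC`?

The step drawn here, read from left to right, is a Diels-Alder reaction of a 2-pyrone with an alkene.

Two bonds form: C4-C6 and C5-C2. No bond is lost outright; the remaining changes are changes of bond order in the drawn structures. C4-C7 drops to a single bond, C8-C5 drops to a single bond, and C6-C2 drops to a single bond, while C7-C8 rises to a double bond.

Where does the diene lie in the pyrone? In `COC(=O)[c:4]1[cH:7][cH:8][cH:5]oc1=O` a six-membered ring runs from C4 to the ring carbonyl carbon, on to the ring oxygen, then through C5, C8 and C7 back to C4. The four carbons C4, C7, C8 and C5 make up the diene, with C4-C7 and C8-C5 as its two double bonds, and its ends are C4 and C5.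

What do these two ends carry? C4 bears the methyl ester group, has the ring carbonyl carbon as its neighbour in the ring, and holds no hydrogen. C5 bears one hydrogen and is bonded to the ring oxygen. C7 and C8 bear one hydrogen each.

What does the alkene bring? In `C/[CH:2]=[CH:6]/OC` C6 bears the methoxy group and one hydrogen, and C2 bears the methyl group and one hydrogen. The two groups stand trans across C6-C2 as drawn.

What does the new connectivity build? In `COC(=O)[C@:4]12[CH:7]=[CH:8][C@H:5](OC1=O)[C@H:2](C)[C@H:6]2OC` C4 and C5 are linked by three bridges of two atoms each: the ring carbonyl carbon with the ring oxygen, C7 with C8, and C6 with C2. C4 now holds four carbon neighbours: the ester carbon, the ring carbonyl carbon, C7 and C6. A new six-membered carbon ring runs through C4, C7, C8, C5, C2 and C6. The product as drawn has a fixed configuration at C4, C5, C2 and C6.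

At B3LYP-D3(BJ)/def2-SVP in the gas phase: electronic energies, counted from the complex of the two partners; a bond's progress is the share made of its change in Wiberg bond order between the path's two ends. The barrier comes to 19.3 kcal/mol, the reaction energy to -14.0 kcal/mol. At the saddle point C4-C6 measures 2.67 Å (bond order 0.18) and C5-C2 measures 1.95 Å (bond order 0.52).

36%: so far, on the mean, the two forming bonds have come at the saddle point; over 181 steps of the class, computed alike, the median is 40%, and the middle eight tenths run from 37% to 43%: this step lies at the lower edge of that span, within a point of its end. Halved at the median of their reaction energies, -14.4 kcal/mol, these steps show a median of 40% at the saddle points of the more downhill half and of 41% in the other half: within a point of each other: in this class the two halves do not part; this step is of the less downhill half. Beside two other classes computed alike, from the most downhill on, each with its median reaction energy and the median of how far the bonds have come at its saddle points: 42 steps of the kind a 1,3-dipolar cycloaddition of a nitrile imine to an imine: -52.4 kcal/mol, 21%; this step's own class, 181 steps: -14.4 kcal/mol, 40%; 49 steps of the kind a 1,5-shift of a silyl group between the two oxygens of a silyl enol ether of a 1,3-dicarbonyl compound: +0.7 kcal/mol, 50%. On a next step of this step's class allow for 3 points to either side of the class's median: eight of ten or more of its steps lie within that. On the same geometries the more reliable ωB97M-V/def2-TZVP gives this step a reaction energy of -22.6 kcal/mol. At ωB97M-V/def2-TZVP the median reaction energy for this step's class would be about -21 kcal/mol in place of -14.4 kcal/mol.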